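Note to self, start with what sits at the reacting atoms: both molecules are propene, and each has a methyl group next to a double bond. In `C[CH:5]=[CH2:9]` the methyl group stands on C5, which also carries one hydrogen, and C9 is the methylene end of the double bond. In `[CH3:2][CH:7]=[CH2:3]` the methyl carbon is itself a reacting atom: C2 carries H2 and two other hydrogens and stands on C7, which carries one hydrogen and is double-bonded to the methylene end C3. The whole step as drawn: `C[CH:5]=[CH2:9].[CH3:2][CH:7]=[CH2:3]>>C[CH:5]([CH3:9])[CH2:3][CH:7]=[CH2:2]`. The bonds that change in this step: a carbon-carbon bond forms, a carbon-hydrogen bond forms, a carbon-hydrogen bond breaks, a carbon-carbon single bond becomes a double bond and two carbon-carbon double bonds become single bonds; the members of its class, steps that start from two molecules, drawn from a public data set and recomputed here, share this pattern. Of a structure only the changing bonds, and which of them have an atom in common, decide on membership; 10 non-hydrogen atoms is the largest member's size. H2 passes from one molecule to the other: C2-H2 breaks and C9-H2 forms. C5-C3 forms as the new carbon-carbon bond. C5-C9 drops to a single bond, C3-C7 drops to a single bond, and C7-C2 rises to a double bond. At the saddle point the reacting atoms form a ring of six atoms: C5, C9, H2, C2, C7 and C3. In the product `[CH2:2]=[CH:7][CH2:3][CH:5](C)[CH3:9]`, C2 is a methylene end, C9 is a methyl group, C5 bears two methyl groups, one hydrogen and C3, and C3 is a methylene between C5 and C7. On geometries from B3LYP-D3(BJ)/def2-SVP throughout: electronic energies in the gas phase, with barriers from the separated molecules. At B3LYP-D3(BJ)/def2-SVP this step's barrier is 29.3 kcal/mol, at ωB97M-V/def2-TZVP 36.7 kcal/mol: a move by +7.4 kcal/mol. The class's own record, 41 steps computed alike: a median move of +8.4 kcal/mol, eight of ten from +7.5 kcal/mol to +10.1 kcal/mol: this step lies under the lower end of that span. The barrier at ωB97M-V/def2-TZVP of a next step computed alike is estimated by its barrier at B3LYP-D3(BJ)/def2-SVP with the class's median added, give or take 1.7 kcal/mol: in the class itself that held for eight of ten or more of the steps. Taken as it is, this step's barrier at B3LYP-D3(BJ)/def2-SVP misses the one at ωB97M-V/def2-TZVP by 7.4 kcal/mol; the sum with the median, 37.7 kcal/mol, is 1.0 kcal/mol off, within the allowance; that allowance is the span's longer side from the median: a step can lie beyond the end nearer the median and within the allowance. This step is itself among the 41 steps counted.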